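`C#C/[C:8](C)=[CH:3]\[NH:5]C(=C)N`

The ring of atoms in which the bonds change holds three atoms at the saddle point, C8, C3 and N5, and the reaction as drawn is `C#C/[C:8](C)=[CH:3]\[NH:5]C(=C)N>>C#C[C@:8]1(C)[CH-:3][N@@H+:5]1C(=C)N`. This step is classed by the bonds that change in it: a carbon-nitrogen bond forms and a carbon-carbon double bond becomes a single bond; the other members are steps that start from one molecule, taken from a public data set and computed anew, that share this pattern. Membership goes by the changing bonds and by which of them share an atom, not by what else the molecule bears; the largest member has 10 non-hydrogen atoms.

What is the starting molecule? It is a single open chain with no ring and no formal charge. C8 carries a methyl group and an ethynyl group, and a double bond joins it to C3. C3 bears one hydrogen and is bonded to N5.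

What stands on the nitrogen? N5 bears one hydrogen and one further carbon. That carbon holds a terminal methylene through a double bond and also carries an amino group. N5 is attached to one end of the double bond and lies two bonds from the other end, C8.

Which bonds change? N5-C8 forms. C8-C3 drops to a single bond.

What is new in the product, `C#C[C@:8]1(C)[CH-:3][N@@H+:5]1C(=C)N`? It holds a three-membered ring made of C8, C3 and N5. C8 is now a ring carbon with four single bonds, and it is a stereocentre as drawn. C3 bears a formal negative charge beside its hydrogen. N5 bears a formal positive charge.

B3LYP-D3(BJ)/def2-SVP, gas phase, for energies, geometries and harmonic frequencies alike; in this class one molecule passes through the saddle point, and both barriers count from the minimum at the reactant end of the path. A barrier with zero-point energy is the electronic barrier plus the change in the energy that vibrations retain at absolute zero. This step's barrier is 83.8 kcal/mol in electronic energy and 81.6 kcal/mol with zero-point energy: a correction of -2.2 kcal/mol. Over 77 counted steps of the class: a median correction of -2.0 kcal/mol, -2.7 kcal/mol to -1.3 kcal/mol for four in five; this step's correction lies inside that range. On a further step of the class take 2.0 kcal/mol off the electronic barrier and keep a margin of 0.7 kcal/mol: that held in at least four of five counted steps. The rule's answer for this step is 81.8 kcal/mol, the calculated barrier 81.6 kcal/mol; they part by 0.2 kcal/mol: inside the margin.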